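`Clc1ccc([C:4]#[N+:9][S-:6])cc1.C[C:1]#[CH:8]>>C[c:1]1[s:6][n:9][c:4](-c2ccc(Cl)cc2)[cH:8]1`

`Clc1ccc([C:4]#[N+:9][S-:6])cc1.CCO[C:1]#[CH:8]>>CCO[c:1]1[s:6][n:9][c:4](-c2ccc(Cl)cc2)[cH:8]1`

Each of the two reactions drawn here, read from left to right, is a 1,3-dipolar cycloaddition of a nitrile sulfide to an alkyne.

What stays the same in both is the nitrile sulfide. It is a benzene ring with a chlorine on one carbon and, para to that chlorine, the carbon C4, which is triple-bonded to N9. N9 carries the formal plus charge and is bonded to S6, which carries the formal minus charge. The alkyne end is the same too: C8 carries one hydrogen and is triple-bonded to C1. The bond making is also shared, with two bonds forming, C4-C8 and S6-C1. The drawing marks no bond as broken: C4 stays bonded to N9, C8 stays bonded to C1, and the nitrogen-sulfur bond stays in place, all of them now inside the new ring.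

The alkyne is where the methyl member and the ethoxy member part. In the methyl member it is propyne, with a methyl group on C1. In the ethoxy member it is ethoxyethyne, with an ethoxy group joined to C1 through its oxygen. That group is the one change, and it sits directly on C1, an atom that gains a bond to S6.

Each product has a five-membered ring of one sulfur, one nitrogen and three carbons: an isothiazole. Around the ring the atoms run S6, N9, C4, C8, C1. The chlorophenyl group stays on C4, the hydrogen on C8, and the changed group on C1.

Either member's barrier starts from the separated molecules; no lower barrier is named where the two lie within 1.0 kcal/mol; each structure is the one optimised at B3LYP-D3(BJ)/def2-SVP, whatever the level of its energy; electronic energy and the gas phase apply to every barrier here.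

At B3LYP-D3(BJ)/def2-SVP, the methyl member has a barrier of 7.8 kcal/mol and the ethoxy member one of 3.2 kcal/mol: the ethoxy member has the lower barrier, by 4.6 kcal/mol.

For the methyl member the barrier at B3LYP-D3(BJ)/def2-TZVP is 10.0 kcal/mol, for the ethoxy member it is 6.1 kcal/mol; the ethoxy member's is the lower by 3.9 kcal/mol.

The methyl member's barrier moves by +2.2 kcal/mol from B3LYP-D3(BJ)/def2-SVP to B3LYP-D3(BJ)/def2-TZVP, the ethoxy member's by +2.9 kcal/mol; the gap, the ethoxy member's barrier less the methyl member's, goes from -4.6 kcal/mol to -3.9 kcal/mol: a move of 0.7 kcal/mol.

Over 343 counted pairs, made of 273 reactions of this class, by size, the median move is 2.2 kcal/mol for a barrier and 0.2 kcal/mol for a gap, and eight gaps of ten move by 0.6 kcal/mol or less; of the 116 pairs whose gap is called at B3LYP-D3(BJ)/def2-SVP, the order at B3LYP-D3(BJ)/def2-TZVP is the same in 92, the reverse in 1 and too close to call in 23; the count takes in this pair too.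

If a further pair of this class is in question, the gap at B3LYP-D3(BJ)/def2-SVP carries over to B3LYP-D3(BJ)/def2-TZVP as it is, within 0.6 kcal/mol in eight cases of ten; the barriers themselves move at least twice as far: 2.2 kcal/mol in the median against 0.2 kcal/mol; how true either level is lies outside these numbers.

The gap of this pair moves by 0.7 kcal/mol, which lies beyond the 0.6 kcal/mol that covers eight cases of ten; and the order stands: the lower barrier is the ethoxy member's at B3LYP-D3(BJ)/def2-SVP and at B3LYP-D3(BJ)/def2-TZVP.

How often such an estimate holds was counted on some computed cases of the class; for further cases it may hold less often.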